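Notes to self on this step: `C[c:6]1[n:4][n:3](-c2cccc(C(=O)C(F)(F)F)c2)[c:2](=O)[o:5]1>>C[C:6]#[N+:4][N-:3]c1cccc(C(=O)C(F)(F)F)c1.O=[C:2]=[O:5]`.

The forecaster pictured a five-membered ring splitting in two, with carbon dioxide leaving and a reactive fragment remaining.

As drawn, from left to right, this step is a loss of carbon dioxide from a 1,3,4-oxadiazol-2(3H)-one to a nitrile imine.

Reading the ring atom by atom: C6 carries the methyl group, N4 is its neighbour, N3 carries the aryl group, C2 is the carbonyl carbon, and O5 links C2 back to C6. The aryl ring bears a trifluoroacetyl group. As drawn, two bonds break, C6-O5 and N3-C2, and no bond forms. C2 departs with O5 and its carbonyl oxygen as carbon dioxide. The remaining fragment has a triple bond between C6 and N4, a positive formal charge on N4 and a negative formal charge on N3.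

Now the forecaster's route to a barrier. The forecaster reasoned that C2 was tied to N3 as in an amide and to O5 as in an ester, and that the ring would therefore be hard to open. The methyl group on C6 was thought to give little help. The forecaster argued that the trifluoroacetyl group would draw electron density from N3 and ease the barrier slightly.

Next, its picture of the two breaking bonds. The forecaster judged C6-O5 to be the weaker bond since it lacked the amide-like support of N3-C2. It expected C6-O5 to be the more stretched at the transition state, with N3-C2 lagging somewhat. The forecaster expected a central transition state because the step should be roughly thermoneutral or modestly uphill in enthalpy, with help from entropy.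

Height of the climb. What follows is free energy (low modes after Grimme, 1 M) at ωB97M-V/def2-TZVP on geometries from B3LYP-D3(BJ)/def2-SVP in the gas phase wherever nothing else is named, with each barrier counted from the reactant at its lowest located minimum. The calculation gives a barrier in free energy (low modes after Grimme, 1 M) above the reactant at its lowest located minimum at ωB97M-V/def2-TZVP//B3LYP-D3(BJ)/def2-SVP in the gas phase that comes to 53.9 kcal/mol. The blind forecast of 36.0 kcal/mol for the barrier in free energy (low modes after Grimme, 1 M) above the reactant at its lowest located minimum at ωB97M-V/def2-TZVP//B3LYP-D3(BJ)/def2-SVP in the gas phase lies 17.9 kcal/mol under the calculated value. For the whole step there is a reaction energy in free energy (low modes after Grimme, 1 M) between the separate, relaxed molecules of the two sides at ωB97M-V/def2-TZVP//B3LYP-D3(BJ)/def2-SVP in the gas phase that comes to 32.3 kcal/mol. At this level, even with entropy counted, the step lies further uphill than the forecaster expected.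

On to the geometry, carbon-oxygen bond to start. The ring has a C6-O5 distance of 1.36 Å at the reactant end of the path, and the optimised saddle structure has a C6-O5 distance of 2.28 Å at the transition state. The forecast of 1.90 Å for C6-O5 is 0.38 Å shorter than the calculated value.

The nitrogen-carbon bond comes next. Its two values are an N3-C2 distance of 1.38 Å at the reactant end of the path and an N3-C2 distance of 1.77 Å at the transition state. The forecast of 1.80 Å for N3-C2 is 0.03 Å longer than the calculated value and counts as a hit.

Then the electronic side of the structure. The bond orders are of Wiberg's kind, in the IAO basis and the charges are IAO charges, at B3LYP-D3(BJ)/def2-SVP. The computed structure has a C6-O5 bond order of 0.15 at the transition state and an N3-C2 bond order of 0.53. Beside these stand a C6-N4 bond order of 2.24 and a C2-O5 bond order of 1.61.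

Charges are worth noting as pairs. For the ring oxygen the pair is O5 with a charge of -0.30 e at the reactant end of the path and O5 with a charge of -0.48 e at the transition state. For the carbon bearing the methyl group it is C6 with a charge of 0.33 e at the reactant end of the path and C6 with a charge of 0.26 e at the transition state. For the carbonyl carbon it is C2 with a charge of 0.54 e at the reactant end of the path and C2 with a charge of 0.59 e at the transition state.

How far have the two breaking bonds come? C6-O5 has made 86% of its change in bond order, and N3-C2 has made 54% of its change in bond order. At the transition state, N3-C2 is less advanced than C6-O5. On average the two breaking bonds stand at 70% of their change in bond order at the transition state. The path runs in one stage. The blind forecast that the transition state would be central does not hold: the transition state is late.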